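Picture the forecaster's first thought on seeing `C[Si](C)(C)O[C:9]([CH2:2][O:1][CH:7]=[CH2:5])=[CH2:4]`: the forecaster pictured six atoms, O1, C2, C9, C4, C5 and C7, closing into a cycle and passing their bonds around it. You can read the bookkeeping off the drawing yourself. O1-C2 breaks. C5-C4 forms. C7-O1 rises to a double bond, C2-C9 rises to a double bond, C5-C7 drops to a single bond, and C9-C4 drops to a single bond. What comes out is `C[Si](C)(C)O[C:9](=[CH2:2])[CH2:4][CH2:5][CH:7]=[O:1]`, an aldehyde that still carries its siloxy group on C9.

How did the reasoning go from there to a barrier? The forecaster assumed an unsubstituted parent with a chair-shaped saddle point as its reference. The forecaster reasoned that the siloxy oxygen on C9 would donate into the developing C2-C9 double bond and would steady positive character on the allyl part as the carbon-oxygen bond loosens, so the climb should come down from that of the parent; the premise about steadying is probably mistaken, since an allyl cation carries its charge on the end carbons and C9 is the middle one. The shape asked about was the boat. The forecaster expected the boat to pay a penalty over the chair, since it thought that the two fragments would eclipse and that the overlap between the two ends would be poorer. The guessed barrier would be the reference, less the donor's supposed help, plus that penalty.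

And the geometry? The forecaster expected all bonds to change in one concerted passage, with the breaking carbon-oxygen bond shorter than the forming carbon-carbon bond. It reasoned that the boat should leave the forming bond somewhat longer than a chair would. The transition state was expected to lie midway between the two sides.

Now to the calculation, and you start with the geometry. The reacting atoms form a ring of six atoms in a boat shape, and the saddle point has a single imaginary frequency of 428i cm-1. The new bond comes up for inspection with a C5-C4 distance of 2.44 Å at the transition state, on its way to a C5-C4 distance of 1.54 Å at the product end of the path. On that distance, the blind forecast of 2.30 Å for C5-C4 at the transition state was 0.14 Å too short, which counts as a hit. What about the bond that goes? It begins with an O1-C2 distance of 1.42 Å at the reactant end of the path, and the optimised saddle point shows an O1-C2 distance of 1.95 Å at the transition state. The forecast of 1.95 Å for O1-C2 was exactly right, which counts as a hit.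

How far along is each bond, counted by something other than length? You need a convention for that: bond orders are Wiberg bond orders in the IAO basis and charges are IAO charges, at B3LYP-D3(BJ)/def2-SVP. By this count O1-C2 has made 55% of its change in bond order at the transition state, while C5-C4 has made 28% of its change in bond order. Over the pair, the two forming and breaking bonds have made 42% of their change in bond order on average. As to where the saddle point lies between the two sides, the blind forecast that the transition state would be central holds: the transition state is central.

That leaves the energies, and again a convention is stated once: the level is ωB97M-V/def2-TZVP//B3LYP-D3(BJ)/def2-SVP in the gas phase and the energies are given in free energy (low modes after Grimme, 1 atm), unless something else is named; a barrier is counted from the reactant at its lowest located minimum. Across the whole step the calculation arrives at a reaction energy in free energy (low modes after Grimme, 1 atm) between the separate, relaxed molecules of the two sides at ωB97M-V/def2-TZVP//B3LYP-D3(BJ)/def2-SVP in the gas phase that comes to -19.6 kcal/mol. How high is the climb through the boat? The saddle point stands at a barrier of 37.7 kcal/mol in free energy (low modes after Grimme, 1 atm) above the reactant at its lowest located minimum at ωB97M-V/def2-TZVP//B3LYP-D3(BJ)/def2-SVP in the gas phase. Set beside this number, the blind forecast of 31.0 kcal/mol for the barrier in free energy (low modes after Grimme, 1 atm) above the reactant at its lowest located minimum at ωB97M-V/def2-TZVP//B3LYP-D3(BJ)/def2-SVP in the gas phase was 6.7 kcal/mol too low.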